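`c1cc([CH:10]=[CH2:9])cs1.CC(C)[C:8](=[O:4])[O:7][OH:5]>>c1cc([C@H:10]2[CH2:9][O:5]2)cs1.CC(C)[C:8]([OH:4])=[O:7]`

`FC(F)(F)C(F)(F)[CH:10]=[CH2:9].CC(C)[C:8](=[O:4])[O:7][OH:5]>>FC(F)(F)C(F)(F)[C@@H:10]1[CH2:9][O:5]1.CC(C)[C:8]([OH:4])=[O:7]`

Taken from left to right as drawn, the one reaction is an epoxidation of an alkene by a peracid (the Prilezhaev reaction) and so is the other.

One group separates the two drawings: the 3-thienyl member has a 3-thienyl group on C10, and the pentafluoroethyl member has a pentafluoroethyl group there. On the left of each arrow stand two molecules: a terminal alkene, with C9 and C10 joined by the double bond, and the same peracid, whose chain runs C8-O7-O5-H5, with O4 as the carbonyl oxygen on C8. On the right stand two molecules again, an epoxide and a carboxylic acid. The epoxide is a three-membered ring of two carbons and one oxygen. Reading across, the right-hand side has three bonds that the left-hand side lacks: C9-O5 and C10-O5, which close the ring, and H5-O4, which makes the hydroxyl group of the acid. Two bonds are gone: O5-O7 and O5-H5. C9-C10 drops to a single bond. C8-O4 drops to a single bond, and O7-C8 rises to a double bond, so the carbonyl oxygen of the acid is O7. The changed group sits directly on C10, one of the atoms whose bonds change: on an alkene carbon on the left, and on a ring carbon of the epoxide on the right.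

Both reaction energies are defined alike: the difference between the separate, relaxed molecules of the two sides, with the left-hand side subtracted; the same structures, those optimised in the gas phase, are used in both media; what is compared throughout is the electronic reaction energy at B3LYP-D3(BJ)/def2-SVP; lower means more negative or less positive, and a lower member is named only where the two differ by more than 1.0 kcal/mol.

In the gas phase the reaction energy of the 3-thienyl member is -44.7 kcal/mol and that of the pentafluoroethyl member -46.1 kcal/mol; the two differ by 1.4 kcal/mol, with the pentafluoroethyl member the lower.

In a conductor-like polarizable continuum model of toluene, -45.9 kcal/mol is computed as the reaction energy of the 3-thienyl member, -47.4 kcal/mol as that of the pentafluoroethyl member, so that the pentafluoroethyl member lies 1.5 kcal/mol lower.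

The difference, the pentafluoroethyl member's reaction energy less the 3-thienyl member's, is what a formal exchange would cost or give: the pentafluoroethyl member's reaction forwards together with the 3-thienyl member's backwards.

As the medium changes, the 3-thienyl member's reaction energy shifts by -1.2 kcal/mol, the pentafluoroethyl member's by -1.3 kcal/mol; the difference between the two changes by 0.1 kcal/mol, from -1.4 kcal/mol to -1.5 kcal/mol.

In this class, where 570 pairs of 412 reactions are counted, one reaction energy shifts by 1.5 kcal/mol and a pair's difference by 0.2 kcal/mol (median sizes); in eight pairs out of ten the difference changes by 0.5 kcal/mol at most; 314 pairs can be ranked in the gas phase, and in the conductor-like model of toluene the ranking is unchanged in 302, reversed in none and lost, as too close, in 12; that count includes this pair.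

On a further pair from this class, estimate the difference in the conductor-like model of toluene by the one in the gas phase; eight times out of ten the two lie within 0.5 kcal/mol; the ranking is kept in 302 of 314 ranked pairs; one reaction energy alone shifts by 1.5 kcal/mol in the median, at least double the 0.2 kcal/mol of a difference; the accuracy of the continuum model is not what these counts test.

In this pair the difference changes by 0.1 kcal/mol, within the rule's 0.5 kcal/mol; in the gas phase as in the conductor-like model of toluene, the lower reaction energy belongs to the pentafluoroethyl member.

How often such an estimate holds was counted on some computed cases of the class; for further cases it may hold less often.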